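Note to self, for when I come back to this one: read the substituents before anything else. In `C1CC1[C:3]#[N+:8][CH2-:6]`, C3 carries a cyclopropyl ring and is triple-bonded to N8, which has a formal positive charge. N8 is also bonded to C6, a methylene end with a formal negative charge. In `CN(C)[C:2]#[N:1]`, C2 carries the dimethylamino group and is triple-bonded to N1, a terminal nitrogen with nothing else on it. The whole change as drawn: `C1CC1[C:3]#[N+:8][CH2-:6].CN(C)[C:2]#[N:1]>>CN(C)[C:2]1=[N:1][CH2:6][N:8]=[C:3]1C1CC1`.

The step drawn here, read from left to right, is a 1,3-dipolar cycloaddition of a nitrile ylide to a cyano group.

Reading across the arrow: C3-C2 forms and C6-N1 forms. C2-N1 and C3-N8 are each drawn triple on the left and double on the right. The product is a neutral molecule with a five-membered ring, running C2, N1, C6, N8, C3 and back to C2. The methylene carbon now sits between the two nitrogens, the cyclopropyl ring is still on C3 and the dimethylamino group is still on C2.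

Open points for this step: how high is the saddle point between these two sides, and how far does that number differ from one level to another? And what about the reaction energy?

The saddle point and the minima on both sides were optimised at B3LYP-D3(BJ)/def2-SVP in gas phase, and every other level here is a single point on those geometries. The level is B3LYP-D3(BJ)/def2-SVP in the gas phase, the energies are given in electronic energy and a barrier is counted from the separated molecules, unless something else is named.

For the geometry's own level, the calculation finds a barrier of 7.1 kcal/mol at B3LYP-D3(BJ)/def2-SVP in the gas phase, in electronic energy, above the separated molecules. Next come the other two basis sets with the same density functional method, starting with a barrier of 5.1 kcal/mol at B3LYP-D3(BJ)/6-31G(d)//B3LYP-D3(BJ)/def2-SVP in the gas phase, in electronic energy, above the separated molecules. The second of them brings a barrier of 8.7 kcal/mol at B3LYP-D3(BJ)/def2-TZVP//B3LYP-D3(BJ)/def2-SVP in the gas phase, in electronic energy, above the separated molecules. A different functional on that last basis set gives a barrier of 8.6 kcal/mol at ωB97M-V/def2-TZVP//B3LYP-D3(BJ)/def2-SVP in the gas phase, in electronic energy, above the separated molecules.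

Now the reaction energies, in the same order of levels. The geometry's own level has a -67.4 kcal/mol reaction energy at B3LYP-D3(BJ)/def2-SVP in the gas phase, in electronic energy, between the separate, relaxed molecules of the two sides. Next in line stands a -70.1 kcal/mol reaction energy at B3LYP-D3(BJ)/6-31G(d)//B3LYP-D3(BJ)/def2-SVP in the gas phase, in electronic energy, between the separate, relaxed molecules of the two sides. The third entry is a -61.5 kcal/mol reaction energy at B3LYP-D3(BJ)/def2-TZVP//B3LYP-D3(BJ)/def2-SVP in the gas phase, in electronic energy, between the separate, relaxed molecules of the two sides. The last one is a -71.5 kcal/mol reaction energy at ωB97M-V/def2-TZVP//B3LYP-D3(BJ)/def2-SVP in the gas phase, in electronic energy, between the separate, relaxed molecules of the two sides.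

Back to the barrier, this time as shifts against the geometry's own level. For the first single point, from B3LYP-D3(BJ)/def2-SVP to B3LYP-D3(BJ)/6-31G(d)//B3LYP-D3(BJ)/def2-SVP the barrier, counted from the separated molecules, falls by 2.0 kcal/mol; both barriers are in electronic energy in the gas phase. For the second, from B3LYP-D3(BJ)/def2-SVP to B3LYP-D3(BJ)/def2-TZVP//B3LYP-D3(BJ)/def2-SVP the barrier, counted from the separated molecules, rises by 1.6 kcal/mol; both barriers are in electronic energy in the gas phase. And for the third, from B3LYP-D3(BJ)/def2-SVP to ωB97M-V/def2-TZVP//B3LYP-D3(BJ)/def2-SVP the barrier, counted from the separated molecules, rises by 1.5 kcal/mol; both barriers are in electronic energy in the gas phase.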